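How far does the barrier of the step `CC(C)/[CH:4]=[S+:2]/[O-:7].c1coc([C:5]#[CH:1])n1>>CC(C)[C@H:4]1[S:2][O:7][C:5](c2ncco2)=[CH:1]1` differ from level to level?

Two bonds have to be made, C4-C1 and O7-C5. C4-S2 drops to a single bond, and C1-C5 goes from the triple bond of the left side to the double bond of the right side. S2-O7 is drawn as a single bond on both sides, with formal charges on S2 and O7 on the left and none on the right. C4 carries the isopropyl group and one hydrogen, C5 carries the oxazole ring, and C1 carries one hydrogen. The product contains a ring of five atoms: C4, S2, O7, C5 and C1.

The step drawn here, read from left to right, is a 1,3-dipolar cycloaddition of a sulfine (a thiocarbonyl oxide) to an alkyne.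

The saddle point and the minima on both sides were optimised at B3LYP-D3(BJ)/def2-SVP in the gas phase, and at that saddle point the reacting atoms form a ring of five atoms. Every other level is a single point on those geometries. What does each of them do to the barrier, how high is the barrier at each, and what is the reaction energy? The level is B3LYP-D3(BJ)/def2-SVP in the gas phase and the energies are given in electronic energy, unless something else is named; a barrier is counted from the separated molecules.

Of the five other levels, taken in an order that their names suggest, the first differs from the geometry's own level in two parts of its name, and there set against B3LYP-D3(BJ)/def2-SVP, B3LYP/6-31G(d)//B3LYP-D3(BJ)/def2-SVP raises the barrier, counted from the separated molecules, by 7.1 kcal/mol, both in electronic energy in the gas phase. The second shares its basis set with the geometry's own level, and here set against B3LYP-D3(BJ)/def2-SVP, B3LYP/def2-SVP//B3LYP-D3(BJ)/def2-SVP raises the barrier, counted from the separated molecules, by 7.2 kcal/mol, both in electronic energy in the gas phase. The third keeps the name of the geometry's own level apart from the basis set, and for it set against B3LYP-D3(BJ)/def2-SVP, B3LYP-D3(BJ)/6-31G(d)//B3LYP-D3(BJ)/def2-SVP moves the barrier, counted from the separated molecules, by 0.1 kcal/mol, which counts as about the same, both in electronic energy in the gas phase. With the fourth, both the functional and the basis set carry new names, and set against B3LYP-D3(BJ)/def2-SVP, PBE0-D3(BJ)/def2-TZVP//B3LYP-D3(BJ)/def2-SVP raises the barrier, counted from the separated molecules, by 5.9 kcal/mol, both in electronic energy in the gas phase. The fifth brings another functional on the basis set of the fourth, and set against B3LYP-D3(BJ)/def2-SVP, ωB97M-V/def2-TZVP//B3LYP-D3(BJ)/def2-SVP raises the barrier, counted from the separated molecules, by 11.5 kcal/mol, both in electronic energy in the gas phase.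

Now the barriers themselves, in the same order of levels. With the saddle point and the minima on both sides kept as optimised at B3LYP-D3(BJ)/def2-SVP, the barrier in electronic energy above the separated molecules in the gas phase comes to 9.3 kcal/mol at B3LYP-D3(BJ)/def2-SVP, 16.5 kcal/mol at B3LYP/6-31G(d), 16.6 kcal/mol at B3LYP/def2-SVP, 9.2 kcal/mol at B3LYP-D3(BJ)/6-31G(d), 15.2 kcal/mol at PBE0-D3(BJ)/def2-TZVP and 20.8 kcal/mol at ωB97M-V/def2-TZVP.

The last question concerns the two sides of the drawn equation, the reactant pair on the left and the ring on the right. The geometry's own level stands at the head of this list as well, with a reaction energy of -68.1 kcal/mol in electronic energy between the separate, relaxed molecules of the two sides at B3LYP-D3(BJ)/def2-SVP in the gas phase. The first of the other levels delivers a reaction energy of -58.6 kcal/mol in electronic energy between the separate, relaxed molecules of the two sides at B3LYP/6-31G(d)//B3LYP-D3(BJ)/def2-SVP in the gas phase. From the second comes a reaction energy of -60.5 kcal/mol in electronic energy between the separate, relaxed molecules of the two sides at B3LYP/def2-SVP//B3LYP-D3(BJ)/def2-SVP in the gas phase. The third has a reaction energy of -66.2 kcal/mol in electronic energy between the separate, relaxed molecules of the two sides at B3LYP-D3(BJ)/6-31G(d)//B3LYP-D3(BJ)/def2-SVP in the gas phase. For the fourth, the calculation finds a reaction energy of -57.8 kcal/mol in electronic energy between the separate, relaxed molecules of the two sides at PBE0-D3(BJ)/def2-TZVP//B3LYP-D3(BJ)/def2-SVP in the gas phase. The list closes with a reaction energy of -55.7 kcal/mol in electronic energy between the separate, relaxed molecules of the two sides at ωB97M-V/def2-TZVP//B3LYP-D3(BJ)/def2-SVP in the gas phase.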